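Look at the starting molecule, `C[CH2:5][CH:3](N)[CH:4]=O`, and read off what sits around the reacting atoms. C3 carries an amino group and is bonded to C4, the carbon of the aldehyde group. On its other side C3 is bonded to C5, a methylene carbon that bears a methyl group and the hydrogen H5. Now look at the products, `C/[CH:5]=[CH:3]\N` and `O=[CH2:4]`. What has to happen to get there? H5 leaves C5 and arrives on C4: C5-H5 breaks and C4-H5 forms. The link C3-C4 breaks, and this sets the aldehyde carbon free as formaldehyde. What remains is an enamine, in which C3-C5 rises to a double bond.

Which atoms take part at the saddle point? H5, C5, C3 and C4, and there the reacting atoms form a ring of four atoms. The saddle point and the minima on both sides of it were optimised at B3LYP-D3(BJ)/def2-SVP; each other level you are about to meet is a single point on those structures.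

That leaves you with questions the drawing cannot answer. How high is the barrier for this fragmentation? And how much does the number differ when you name another level? Before any energy you need the convention: barriers are counted from the minimum at the reactant end of the path; unless something else is named they are given in electronic energy, in the gas phase, at B3LYP-D3(BJ)/def2-SVP.

Start with the dispersion term alone, keeping the basis set: at B3LYP-D3(BJ)/def2-SVP, in electronic energy, the D3(BJ) dispersion term moves the barrier, counted from the minimum at the reactant end of the path, by 0.3 kcal/mol, which counts as about the same. Next, take the first of the two levels with the triple-zeta basis set: going from B3LYP-D3(BJ)/def2-SVP to M06-2X/def2-TZVP//B3LYP-D3(BJ)/def2-SVP, in electronic energy in the gas phase, raises the barrier, counted from the minimum at the reactant end of the path, by 1.3 kcal/mol. And the second one? Here going from B3LYP-D3(BJ)/def2-SVP to ωB97M-V/def2-TZVP//B3LYP-D3(BJ)/def2-SVP, in electronic energy in the gas phase, raises the barrier, counted from the minimum at the reactant end of the path, by 1.9 kcal/mol.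

Now you are ready for the barriers themselves, in the same order of levels. In the calculation, with the saddle point and the minima on both sides kept as optimised at B3LYP-D3(BJ)/def2-SVP, the barrier in electronic energy above the minimum at the reactant end of the path in the gas phase comes to 69.3 kcal/mol at B3LYP-D3(BJ)/def2-SVP, 69.6 kcal/mol at B3LYP/def2-SVP, 70.6 kcal/mol at M06-2X/def2-TZVP and 71.2 kcal/mol at ωB97M-V/def2-TZVP.

What about the two ends of the path, the aminoaldehyde on one side and the enamine with formaldehyde on the other? For the geometry's own level the computed result is a reaction energy of 20.4 kcal/mol in electronic energy between the minima at the two ends of the path at B3LYP-D3(BJ)/def2-SVP in the gas phase. Leaving the dispersion term out, you get a reaction energy of 20.3 kcal/mol in electronic energy between the minima at the two ends of the path at B3LYP/def2-SVP//B3LYP-D3(BJ)/def2-SVP in the gas phase. The next single point yields a reaction energy of 21.4 kcal/mol in electronic energy between the minima at the two ends of the path at M06-2X/def2-TZVP//B3LYP-D3(BJ)/def2-SVP in the gas phase. The final one in our row of levels comes out as a reaction energy of 22.7 kcal/mol in electronic energy between the minima at the two ends of the path at ωB97M-V/def2-TZVP//B3LYP-D3(BJ)/def2-SVP in the gas phase.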